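Notes to self. Bonds to make and break in `N#Cc1cccc([N:7]2[CH2:6][C:9]2(C#N)C#N)c1>>N#Cc1cccc([N+:7](=[CH2:6])[C-:9](C#N)C#N)c1`: none forms between atoms that were apart, and C9-C6 breaks, which opens the ring. One molecule goes in and one comes out, made of the same atoms, and no second partner takes part. The reactant is a neutral three-membered ring of one nitrogen and two carbons. The nitrogen, N7, has three carbon neighbours: C6, C9 and a carbon of a benzene ring. That benzene ring has a cyano group meta to the nitrogen, and its other ring positions carry hydrogen. C6 is the plain methylene end of the small ring, with two hydrogens and nothing else on it. C9 is the fully substituted ring carbon: it has two cyano groups on it and no hydrogen. The bond that goes is the one between these two carbons, the methylene end and the carbon with the pair of cyano groups. What is new in the product is on the open three-atom chain: N7-C6 rises to a double bond, N7 now bears a formal positive charge, and C9 now bears a formal negative charge.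

A card (a summary in numbers, counted over reactions of one class) of this reaction's class rests on 49 reactions that we have computed ourselves; each is, as drawn, a ring opening of an aziridine to an azomethine ylide; these reactions all start from an aziridine-2,2-dicarbonitrile with an aryl or hetaryl group on nitrogen. At ωB97M-V/def2-TZVP//B3LYP-D3(BJ)/def2-SVP in the gas phase, all energies are electronic; a barrier counts from the minimum at the reactant end of the path. Half of the card's barriers lie under 32.6 kcal/mol, half over it; the middle eight tenths reach from 32.1 kcal/mol to 33.5 kcal/mol. How far the median of the others carries as an estimate, the members show: left out in turn and given it, they are missed by 0.6 kcal/mol on the mean; for 98% of them it lies within two kcal/mol. This reaction's own estimate, made without it, is 32.6 kcal/mol. This reaction's barrier from the calculation itself is 33.4 kcal/mol. Against the card's middle eight tenths this barrier lies at the span's upper edge, within 0.1 kcal/mol of that end. The estimate missed by 0.8 kcal/mol, too low; that is larger than the card's mean error of 0.6 kcal/mol. At the saddle point, the card has C9-C6 between 2.00 Å and 2.02 Å in eight of ten reactions and estimates 2.01 Å; calculated: 2.02 Å.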